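Which bonds change in this step, and how far does its barrier depend on the method of calculation?

Start with the groups as drawn in `CC/[N:5]=[CH:9]/[N:2](C)[C:8](C)=O>>CC[N:5](/[CH:9]=[N:2]/C)[C:8](C)=O`. On the left, N2 bears a methyl group and an acetyl group, whose carbonyl carbon C8 also carries a methyl group and the oxygen. N5 bears an ethyl group. C9 bears one hydrogen and links the two nitrogens, with a double bond to N5 and a single bond to N2. As drawn, from left to right, this step is a 1,3-shift of an acyl group between the two nitrogens of an amidine. The C8-N2 bond breaks and the new C8-N5 bond forms. The N2-C9 bond rises to a double bond, and the C9-N5 bond drops to a single bond. In the product, N5 bears the acetyl group beside its ethyl group, and N2 is left with its methyl group. Counted from the reactant at its lowest located minimum: electronic energies, gas phase, geometries from B3LYP-D3(BJ)/def2-SVP throughout. At M06-2X/def2-TZVP this step's barrier is 43.4 kcal/mol, at ωB97M-V/def2-TZVP 41.6 kcal/mol: a move by -1.8 kcal/mol. Its class, 76 steps computed alike, has a median of -1.8 kcal/mol for that change, with eight of ten from -2.2 kcal/mol to -1.3 kcal/mol: this step lies inside that span. What carries over to a next step computed alike is the barrier at M06-2X/def2-TZVP plus the class's median, with an allowance of 0.5 kcal/mol, as an estimate of the barrier at ωB97M-V/def2-TZVP: eight of ten or more of the counted steps lay inside. This step's own barriers, 43.4 kcal/mol at M06-2X/def2-TZVP and 41.6 kcal/mol at ωB97M-V/def2-TZVP, differ by 1.8 kcal/mol; the class's median added gives a sum of 41.6 kcal/mol, 0.0 kcal/mol away: within the allowance. This step belongs to the 76 steps counted.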